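The question asks how high the barrier is for the step `COC(=O)[C:6]1=[CH:5][C@H:8]2C[C@@H](OC)[C@@H:3]1[O:9][C:1]2=O>>COC(=O)[C:6]1=[CH:3][C@H](OC)C[CH:8]=[CH:5]1.O=[C:1]=[O:9]`, and what that word stands for here.

Three bridges of two atoms each join C3 and C8 in the reactant: O9 with C1, C6 with C5, and the methoxy-bearing carbon with its methylene neighbour. C3 carries O9 and is bonded to the carbon with the methoxy group. C6 carries the methyl ester group and is double-bonded to C5. C8 carries the carbonyl carbon C1, which holds a second oxygen. C8-C1 and C3-O9 break, and C1 and O9 leave with that second oxygen as carbon dioxide. C8-C5, C6-C3 and C1-O9 each rise to a double bond, while C5-C6 drops to a single bond. The ring left in the product has six carbon atoms and keeps both the ester and the methoxy group.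

The step drawn here, read from left to right, is a retro-Diels-Alder loss of carbon dioxide from the bicyclic adduct of a 2-pyrone and an alkene.

The forecaster reasoned that carbon dioxide was an exceptionally stable fragment to lose and that the bond to oxygen was weak. It expected both features to lower the barrier. The forecaster argued that the ester would gain conjugation with the whole diene, and that this should favour the forward direction, but the premise is mistaken, as the ester ends conjugated with C6-C3 and only cross-conjugated with C8-C5. The forecaster judged that the stability of carbon dioxide would make the step downhill in electronic energy.

One saddle point can carry several numbers, all of them correct, so the convention comes next. What follows is electronic energy at ωB97M-V/def2-TZVP on geometries from B3LYP-D3(BJ)/def2-SVP in the gas phase wherever nothing else is named, with each barrier counted from the reactant at its lowest located minimum.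

The calculation places the saddle point at a barrier of 40.4 kcal/mol in electronic energy above the reactant at its lowest located minimum at ωB97M-V/def2-TZVP//B3LYP-D3(BJ)/def2-SVP in the gas phase. As for the height of the climb, the blind forecast of 31.0 kcal/mol for the barrier in electronic energy above the reactant at its lowest located minimum at ωB97M-V/def2-TZVP//B3LYP-D3(BJ)/def2-SVP in the gas phase lies 9.4 kcal/mol under the calculated value.

The next question is what becomes of this number when the geometries stay as they are and the level changes. The barrier in electronic energy above the reactant at its lowest located minimum in the gas phase, always with the saddle point and the minima on both sides as optimised at B3LYP-D3(BJ)/def2-SVP, comes to 34.5 kcal/mol at B3LYP-D3(BJ)/def2-SVP, 32.9 kcal/mol at B3LYP/6-31G(d), 43.2 kcal/mol at M06-2X/6-31G(d), 39.8 kcal/mol at PBE0-D3(BJ)/def2-SVP and 40.4 kcal/mol at ωB97M-V/def2-TZVP. Going from B3LYP-D3(BJ)/def2-SVP to B3LYP/6-31G(d)//B3LYP-D3(BJ)/def2-SVP, in electronic energy in the gas phase, lowers the barrier, counted from the reactant at its lowest located minimum, by 1.6 kcal/mol. Next, going from B3LYP-D3(BJ)/def2-SVP to M06-2X/6-31G(d)//B3LYP-D3(BJ)/def2-SVP, in electronic energy in the gas phase, raises the barrier, counted from the reactant at its lowest located minimum, by 8.7 kcal/mol. Then going from B3LYP-D3(BJ)/def2-SVP to PBE0-D3(BJ)/def2-SVP//B3LYP-D3(BJ)/def2-SVP, in electronic energy in the gas phase, raises the barrier, counted from the reactant at its lowest located minimum, by 5.3 kcal/mol.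

What remains is where the step leads. The path ends at a reaction energy in electronic energy between the minima at the two ends of the path at ωB97M-V/def2-TZVP//B3LYP-D3(BJ)/def2-SVP in the gas phase that comes to -2.8 kcal/mol. The geometry's own level has a reaction energy in electronic energy between the minima at the two ends of the path at B3LYP-D3(BJ)/def2-SVP in the gas phase that comes to -4.9 kcal/mol. The products, counted apart, show a reaction energy in electronic energy between the separate, relaxed molecules of the two sides at ωB97M-V/def2-TZVP//B3LYP-D3(BJ)/def2-SVP in the gas phase that comes to 0.6 kcal/mol. The blind forecast of -15.0 kcal/mol for the reaction energy in electronic energy between the separate, relaxed molecules of the two sides at ωB97M-V/def2-TZVP//B3LYP-D3(BJ)/def2-SVP in the gas phase lies 15.6 kcal/mol under the calculated value.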